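How high is the barrier for this step, and how much does that number depend on the level of theory?

Let us take it slowly, starting from the drawing: `CC(C)(C)/[C:6](=[CH:7]/[CH:8]=[N:4]/C)[O:5][C:2](C)=O>>CC(C)(C)[C:6](/[CH:7]=[CH:8]\[N:4](C)[C:2](C)=O)=[O:5]`. On the left, C6 carries a tert-butyl group and O5, and C2 is the carbonyl carbon of an acetyl group sitting on O5. C7 and C8 each bear one hydrogen and link C6 to N4, which bears a methyl group. On the right, the acetyl group sits on N4, and O5 is a ketone oxygen on C6. The N4-C2 bond forms and the O5-C2 bond breaks. Along the chain, C6-O5 rises to a double bond and C8-C7 rises to a double bond, while N4-C8 drops to a single bond and C7-C6 drops to a single bond.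

The step drawn here, read from left to right, is a 1,5-shift of an acyl group from oxygen to nitrogen.

The saddle point and the minima on both sides were optimised at B3LYP-D3(BJ)/def2-SVP, and every other level here is a single point on those geometries. Two things are open. How high is the barrier at that level? And what does each other level give for this same saddle point?

What follows is electronic energy at B3LYP-D3(BJ)/def2-SVP in the gas phase wherever nothing else is named, with each barrier counted from the reactant at its lowest located minimum. The climb comes out as a barrier in electronic energy above the reactant at its lowest located minimum at B3LYP-D3(BJ)/def2-SVP in the gas phase that comes to 7.4 kcal/mol. For the whole step, the calculation has a reaction energy of -11.6 kcal/mol in electronic energy between the separate, relaxed molecules of the two sides at B3LYP-D3(BJ)/def2-SVP in the gas phase.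

Now the other levels, one family of names at a time, starting with the family of the geometry's own level. The first of these gives a barrier in electronic energy above the reactant at its lowest located minimum at B3LYP/def2-SVP//B3LYP-D3(BJ)/def2-SVP in the gas phase that comes to 8.0 kcal/mol. For the whole step it has a reaction energy of -11.7 kcal/mol in electronic energy between the separate, relaxed molecules of the two sides at B3LYP/def2-SVP//B3LYP-D3(BJ)/def2-SVP in the gas phase. Set against B3LYP-D3(BJ)/def2-SVP, B3LYP/def2-SVP//B3LYP-D3(BJ)/def2-SVP moves the barrier, counted from the reactant at its lowest located minimum, by 0.6 kcal/mol, which counts as about the same, both in electronic energy in the gas phase. The second carries another basis set and gives a barrier in electronic energy above the reactant at its lowest located minimum at B3LYP-D3(BJ)/def2-TZVP//B3LYP-D3(BJ)/def2-SVP in the gas phase that comes to 8.5 kcal/mol. Its figure for the whole step is a reaction energy of -11.0 kcal/mol in electronic energy between the separate, relaxed molecules of the two sides at B3LYP-D3(BJ)/def2-TZVP//B3LYP-D3(BJ)/def2-SVP in the gas phase.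

The next family has two members, taken one basis set after the other. One of them gives a barrier in electronic energy above the reactant at its lowest located minimum at M06-2X/6-31G(d)//B3LYP-D3(BJ)/def2-SVP in the gas phase that comes to 10.3 kcal/mol. Beside it stands a reaction energy of -8.3 kcal/mol in electronic energy between the separate, relaxed molecules of the two sides at M06-2X/6-31G(d)//B3LYP-D3(BJ)/def2-SVP in the gas phase. Set against B3LYP-D3(BJ)/def2-SVP, M06-2X/6-31G(d)//B3LYP-D3(BJ)/def2-SVP raises the barrier, counted from the reactant at its lowest located minimum, by 2.9 kcal/mol, both in electronic energy in the gas phase. The other member gives a barrier in electronic energy above the reactant at its lowest located minimum at M06-2X/6-311+G(d,p)//B3LYP-D3(BJ)/def2-SVP in the gas phase that comes to 9.5 kcal/mol. For the whole step it has a reaction energy of -9.7 kcal/mol in electronic energy between the separate, relaxed molecules of the two sides at M06-2X/6-311+G(d,p)//B3LYP-D3(BJ)/def2-SVP in the gas phase. Set against B3LYP-D3(BJ)/def2-SVP, M06-2X/6-311+G(d,p)//B3LYP-D3(BJ)/def2-SVP raises the barrier, counted from the reactant at its lowest located minimum, by 2.1 kcal/mol, both in electronic energy in the gas phase.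

Last comes a level from a family of its own, with a barrier in electronic energy above the reactant at its lowest located minimum at ωB97X-D/def2-TZVP//B3LYP-D3(BJ)/def2-SVP in the gas phase that comes to 9.4 kcal/mol. For the whole step it has a reaction energy of -11.4 kcal/mol in electronic energy between the separate, relaxed molecules of the two sides at ωB97X-D/def2-TZVP//B3LYP-D3(BJ)/def2-SVP in the gas phase. Set against B3LYP-D3(BJ)/def2-SVP, ωB97X-D/def2-TZVP//B3LYP-D3(BJ)/def2-SVP raises the barrier, counted from the reactant at its lowest located minimum, by 2.0 kcal/mol, both in electronic energy in the gas phase.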